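`C[C:7]1=[C:3](O)[C:8](N)=[N:4]C1`

One bond has to be made, C7-N4, and none is broken outright. Read `C[C:7]1=[C:3](O)[C:8](N)=[N:4]C1` beside `C[C:7]12C[N:4]1[C:8](N)=[C:3]2O`. In the reactant C7 carries the methyl group and is drawn with a double bond to C3, the carbon that bears the hydroxyl group. C3 is joined by a single bond to C8, which bears the amino group and is drawn with a double bond to N4. A methylene carbon links N4 back to C7, so the reactant is a five-membered ring.

What must change around the new bond? C3-C7 drops to a single bond. C3-C8 rises to a double bond. C8-N4 drops to a single bond. In the product C7, N4 and the methylene carbon make up a three-membered ring, fused along C7-N4 to a four-membered ring of C7, N4, C8 and C3. At the saddle point the reacting atoms C7 and N4 form a ring of three atoms with the bridging carbon.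

The drawing says which bonds change and is silent on the cost. How high is the climb from the reactant, and where does the product lie against it? Before any number can be read, one has to know what kind of number it is: energies are given in electronic energy at B3LYP-D3(BJ)/def2-SVP in the gas phase, unless something else is named, and a barrier is counted from the minimum at the reactant end of the path. The saddle point and the minima on both sides were optimised at B3LYP-D3(BJ)/def2-SVP, and every other level is a single point on those structures.

For the climb the calculation finds a barrier of 83.1 kcal/mol in electronic energy above the minimum at the reactant end of the path at B3LYP-D3(BJ)/def2-SVP in the gas phase. The two ends of the path are separated by a 64.9 kcal/mol reaction energy in electronic energy between the minima at the two ends of the path at B3LYP-D3(BJ)/def2-SVP in the gas phase.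

How firmly does that barrier stand once the level is changed? The nearest change is to take away the dispersion term alone. That leaves a barrier of 82.6 kcal/mol in electronic energy above the minimum at the reactant end of the path at B3LYP/def2-SVP//B3LYP-D3(BJ)/def2-SVP in the gas phase, with a 64.1 kcal/mol reaction energy in electronic energy between the minima at the two ends of the path at B3LYP/def2-SVP//B3LYP-D3(BJ)/def2-SVP in the gas phase. As for the size of this step, at B3LYP-D3(BJ)/def2-SVP, in electronic energy, the D3(BJ) dispersion term moves the barrier, counted from the minimum at the reactant end of the path, by 0.5 kcal/mol, which counts as about the same.

What does the next level say of the same saddle point? It returns a barrier of 80.6 kcal/mol in electronic energy above the minimum at the reactant end of the path at M06-2X/def2-TZVP//B3LYP-D3(BJ)/def2-SVP in the gas phase. Against the geometry's own level, going from B3LYP-D3(BJ)/def2-SVP to M06-2X/def2-TZVP//B3LYP-D3(BJ)/def2-SVP, in electronic energy in the gas phase, lowers the barrier, counted from the minimum at the reactant end of the path, by 2.5 kcal/mol. The product end comes out with a 59.1 kcal/mol reaction energy in electronic energy between the minima at the two ends of the path at M06-2X/def2-TZVP//B3LYP-D3(BJ)/def2-SVP in the gas phase.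

One level remains to be asked. Its answer for the two ends is a 60.8 kcal/mol reaction energy in electronic energy between the minima at the two ends of the path at ωB97M-V/def2-TZVP//B3LYP-D3(BJ)/def2-SVP in the gas phase. The climb is a barrier of 80.1 kcal/mol in electronic energy above the minimum at the reactant end of the path at ωB97M-V/def2-TZVP//B3LYP-D3(BJ)/def2-SVP in the gas phase. Set beside the starting value, going from B3LYP-D3(BJ)/def2-SVP to ωB97M-V/def2-TZVP//B3LYP-D3(BJ)/def2-SVP, in electronic energy in the gas phase, lowers the barrier, counted from the minimum at the reactant end of the path, by 3.0 kcal/mol.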